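What changes in this step, and what does its barrier tell me about a further step of the same class?

Begin with the ring of atoms in which the bonds change: in `CC[N+:6](=[CH2:4])[O-:5].N#CC[CH:3]=[CH2:8]>>CC[N:6]1[CH2:4][C@@H:3](CC#N)[CH2:8][O:5]1` the reacting atoms at the saddle point form a ring of five, C4, N6, O5, C8 and C3. As drawn, from left to right, this step is a 1,3-dipolar cycloaddition of a nitrone to an alkene.

The nitrone `[CH2:4]=[N+:6]([O-:5])CC` supplies three of those atoms. C4 is a methylene end, double-bonded to N6. N6 carries the formal positive charge and an ethyl group, and O5, single-bonded to N6, carries the formal negative charge. The alkene `[CH2:8]=[CH:3]CC#N` supplies the other two atoms: C8 is its methylene end, and C3 bears one hydrogen and the cyanomethyl group.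

C4-C3 forms, joining the methylene end of the nitrone to the substituted alkene carbon. O5-C8 forms, joining the oxygen to the methylene end of the alkene. C4-N6 drops to a single bond, and C3-C8 drops to a single bond. The product `CC[N:6]1[CH2:4][C@@H:3](CC#N)[CH2:8][O:5]1` holds a new saturated ring in which N6, now neutral, bears the ethyl group, and C3 is a stereocentre bearing the cyanomethyl group.

One level throughout, B3LYP-D3(BJ)/def2-SVP, gas phase, geometries and harmonic frequencies included; in this class two molecules meet at the saddle point; each barrier is taken from the separated molecules. The transition state computed for this step is the exo one; the endo one lies lower in energy. No vibration is ever at rest; what all of them keep at absolute zero is the zero-point energy, and its change enters the barrier. This step's barrier is 8.3 kcal/mol in electronic energy and 9.9 kcal/mol with zero-point energy: a correction of +1.6 kcal/mol. Among 319 steps of this class the correction runs from +1.2 kcal/mol to +1.9 kcal/mol in four cases of five, with +1.6 kcal/mol as its median; the step told here lies inside that range. To estimate a further step of this class, add 1.6 kcal/mol to its electronic barrier and expect to be within 0.4 kcal/mol, as for at least four in five counted steps. On this step the rule predicts 9.9 kcal/mol, the calculation finds 9.9 kcal/mol, 0.0 kcal/mol away, inside the margin.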